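`CC(=O)[C@@:6](C)([CH3:9])[S@@:7](C)=[O:2]`

Trust the drawing and nothing else for now. The reactant `CC(=O)C(C)(C)[S@@](C)=O` has a carbon, C6, that carries four groups: an acetyl group, a methyl group, a second methyl group whose carbon is C9, and the sulfur S7. S7 in turn carries a methyl group and the oxygen O2. H9 is one of the hydrogens on C9, and C6 itself bears no hydrogen. The reaction as drawn is `CC(=O)[C@@:6](C)([CH3:9])[S@@:7](C)=[O:2]>>CC(=O)[C:6](C)=[CH2:9].C[S:7][OH:2]`. Read from left to right, H9-O2 forms, while H9-C9 and C6-S7 break, C9-C6 rises to a double bond, and S7-O2 drops to a single bond. On the right stand `[CH2:9]=[C:6](C)C(C)=O`, which keeps the acetyl group on C6, and `C[S:7][OH:2]`, in which S7 keeps O2 and its methyl group and O2 bears the former H9. As drawn, from left to right, this step is a sulfoxide syn elimination.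

The drawing stops at that. It names the atoms to watch, C9 (where H9 starts), C6, S7 and O2, and leaves open where each bond stands along the way. The calculation has to supply that. Unless something else is named, an energy here is an electronic energy at B3LYP-D3(BJ)/def2-SVP in the gas phase, and a barrier is counted from the minimum at the reactant end of the path. The bond orders are of Wiberg's kind, in the IAO basis.

Start with O2 and H9 on the climb: how far apart are they there, and what bond order does C6-S7 have? At 23% of the stretch of the path in which the bonds change the electronic energy at B3LYP-D3(BJ)/def2-SVP in the gas phase is 8.0 kcal/mol above the minimum at the reactant end of the path, with H9-O2 at 1.90 Å (bond order 0.07), H9-C9 at 1.11 Å (0.87), C6-S7 at 2.23 Å (0.60).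

Now the saddle point itself. Where does the transition state lie? The transition state lies at 63% of the stretch of the path in which the bonds change. And how high does it stand? The climb comes out as a 17.4 kcal/mol barrier in electronic energy above the minimum at the reactant end of the path at B3LYP-D3(BJ)/def2-SVP in the gas phase. Beside it stands a 30.9 kcal/mol barrier in electronic energy above the minimum at the reactant end of the path at ωB97M-V/def2-TZVP//B3LYP-D3(BJ)/def2-SVP in the gas phase.

Two of the changing bonds end on H9, namely H9-C9 and H9-O2. Do they change together, or one after the other? Along the path H9-C9 and H9-O2 change together. At the saddle point, is either of them ahead of the other? At the transition state, H9-C9 and H9-O2 are about equally far along. And how much of the change in bond order have the three forming and breaking bonds made there? The three forming and breaking bonds have made 52% of their change in bond order at the transition state, on average: by that measure (under 40% early, over 60% late) it is central; where it lies on the way, in per cent of the stretch, is another measure. The transition state in the calculation is s-trans, with the oxygen of the carbonyl group on C6 on the side of its bond to C6 away from the forming double bond C9-C6. What of C6-S7, the bond to sulfur: where does it stand on the path? C6-S7 is half changed at 56% of the stretch of the path in which the bonds change. The path has a single stage.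

Past the saddle point, what holds H9, and what is left between C6 and S7? At 98% of the stretch of the path in which the bonds change the electronic energy at B3LYP-D3(BJ)/def2-SVP in the gas phase is 4.6 kcal/mol above the minimum at the reactant end of the path, with H9-O2 at 0.99 Å (bond order 0.78), H9-C9 at 1.86 Å (0.08), C6-S7 at 2.84 Å (0.06). The point at 98% of that stretch is not the path's end: its energy stands 3.8 kcal/mol above the minimum at the product end of the path. The calculation gives a 0.8 kcal/mol reaction energy in electronic energy between the minima at the two ends of the path at B3LYP-D3(BJ)/def2-SVP in the gas phase. A basis as small as def2-SVP describes oxidised sulfur poorly. On the same geometries the more reliable ωB97M-V/def2-TZVP gives this step a reaction energy of +9.6 kcal/mol.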